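`CO[C@H:4]1[CH:6]=[C:1](F)[C:5]1=O`

A methoxy group sits on C4, the saturated carbon of a four-membered ring, and a fluorine atom sits on C1, one end of the ring double bond. C6, the other end of that double bond, carries a hydrogen atom. C5 is the carbonyl carbon and stands between C1 and C4, so both substituted carbons are its direct neighbours in the ring. C4 also carries a hydrogen atom and is a drawn stereocentre. The step as drawn is `CO[C@H:4]1[CH:6]=[C:1](F)[C:5]1=O>>CO/[CH:4]=[CH:6]/[C:1](F)=[C:5]=O`.

The step drawn here, read from left to right, is an electrocyclic ring opening of a cyclobutenone to a vinylketene.

Setting the two sides against each other shows which bonds are involved. C5-C4 breaks. C5-C1 rises to a double bond, and on the right C5 has two double bonds, one to oxygen and one to C1. C6-C4 rises to a double bond, and C1-C6 drops to a single bond. The ring is gone on the right, where an open chain of four carbons runs from C4 through C6 and C1 to C5. The methoxy group stays on C4 and the fluorine atom stays on C1.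

From these structures one would expect a single concerted event. The forecaster reasoned that the bond breaking and the reorganisation of the pi system would happen together, with one transition state between a single ascent and descent. For the height of the barrier the methoxy group should matter most. The forecaster pictured it as rotating outward, which should lead to the trans arrangement drawn in the product. It reasoned that an oxygen donor turning outward should interact favourably with the antibonding orbital of the breaking bond and lower the barrier relative to an unsubstituted ring. The forecaster thought that the fluorine atom should have a small effect. A blind estimate would then start from the barrier of a parent ring and take off a contribution for the donor. The forecaster assumed a roughly thermoneutral step, and it expected the transition state to lie near the middle of the path.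

Two kinds of quantity accompany the path from here on, energies and the state of the bonds. For the energies, unless something else is named, an energy here is an electronic energy at B3LYP-D3(BJ)/def2-SVP in the gas phase, and a barrier is counted from the minimum at the reactant end of the path. For the bonds, the charges are IAO charges and the bond orders are of Wiberg's kind, in the IAO basis.

The profile as a whole comes first. The blind forecast that the path would run in one stage holds: the path has a single stage.

The next bond to ask about is C5-C4. Partway along the stretch, at 51% of the stretch of the path in which the bonds change the electronic energy at B3LYP-D3(BJ)/def2-SVP in the gas phase is 22.8 kcal/mol above the minimum at the reactant end of the path, with C5-C4 at 2.07 Å (bond order 0.48). At which point has this bond gone through the middle of its change? C5-C4 is half changed at 52% of the stretch of the path in which the bonds change.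

Where, then, does the transition state lie? The transition state lies at 58% of that stretch. What of its position, judged from the bonds? The blind forecast that the transition state would be central does not hold: judged by how far the bond changes have come, the transition state is late.

How high is that saddle point? The crest corresponds to a barrier in electronic energy above the minimum at the reactant end of the path at B3LYP-D3(BJ)/def2-SVP in the gas phase that comes to 23.7 kcal/mol. Beside it stands a barrier in electronic energy above the minimum at the reactant end of the path at ωB97M-V/def2-TZVP//B3LYP-D3(BJ)/def2-SVP in the gas phase that comes to 28.6 kcal/mol. The blind forecast of 26.0 kcal/mol for the barrier in electronic energy above the minimum at the reactant end of the path at B3LYP-D3(BJ)/def2-SVP in the gas phase was 2.3 kcal/mol too high.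

The next thing to look at is what remains of C5-C4 beyond the saddle point. Beyond the crest, at 100% of the stretch of the path in which the bonds change the electronic energy at B3LYP-D3(BJ)/def2-SVP in the gas phase is 13.5 kcal/mol above the minimum at the reactant end of the path, with C5-C4 at 2.58 Å (bond order 0.09). The point at 100% of that stretch is not the path's end: its energy stands 7.6 kcal/mol above the minimum at the product end of the path. The calculation gives a 5.9 kcal/mol reaction energy in electronic energy between the minima at the two ends of the path at B3LYP-D3(BJ)/def2-SVP in the gas phase. At this level, the step is more uphill than the roughly thermoneutral one that the forecaster assumed.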